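`COc1ccc(/[C:8](C)=[S+:7]/[O-:9])cc1.FC(F)(F)[C:6]#[CH:1]>>COc1ccc([C@:8]2(C)[S:7][O:9][C:6](C(F)(F)F)=[CH:1]2)cc1`

`CC(C)(C)/[C:8](C)=[S+:7]/[O-:9].FC(F)(F)[C:6]#[CH:1]>>CC(C)(C)[C@@:8]1(C)[S:7][O:9][C:6](C(F)(F)F)=[CH:1]1`

The two reactions drawn here belong to one class: read from left to right, each is a 1,3-dipolar cycloaddition of a sulfine (a thiocarbonyl oxide) to an alkyne.

The one change between the two structures is the group on C8: a 4-methoxyphenyl group in the 4-methoxyphenyl member, a tert-butyl group in the tert-butyl member. In each sulfine, C8 also carries a methyl group and is double-bonded to S7. S7 bears the formal positive charge and is joined to O9, which bears the formal negative charge. The 4-methoxyphenyl group is a benzene ring bonded to C8 through one ring carbon, with a methoxy group in the para position. The tert-butyl group is bonded to C8 through a carbon that holds three methyl groups. The partner in both reactions is one alkyne, in which C1 bears a hydrogen and C6 bears a trifluoromethyl group. Two bonds form, C8-C1 and O9-C6, and no bond breaks as drawn. C8-S7 drops to a single bond, and C1-C6, drawn triple in the alkyne, is a double bond in the product. The varied group sits directly on C8, an atom that gains a bond. Each product is a five-membered ring of C8, S7, O9, C6 and C1, with the formal charges of the sulfine absent. Outside the ring, C8 holds the methyl group and the varied group, and C6 holds the trifluoromethyl group.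

The numbers compared are electronic energies at B3LYP-D3(BJ)/def2-SVP; one set of geometries, from the gas phase, serves both media; both members' barriers are counted from the separated molecules; gaps of 1.0 kcal/mol or less are left uncalled.

In the gas phase one finds a barrier of 9.7 kcal/mol for the 4-methoxyphenyl member and of 12.3 kcal/mol for the tert-butyl member: the two lie 2.6 kcal/mol apart, and the 4-methoxyphenyl member has the lower barrier.

In a conductor-like polarizable continuum model of acetonitrile the barrier is 11.7 kcal/mol for the 4-methoxyphenyl member and 13.9 kcal/mol for the tert-butyl member: the two lie 2.2 kcal/mol apart, and the 4-methoxyphenyl member has the lower barrier.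

The 4-methoxyphenyl member's barrier moves by +2.0 kcal/mol from the gas phase to the conductor-like model of acetonitrile, the tert-butyl member's by +1.6 kcal/mol; with its sign, as the tert-butyl member's barrier less the 4-methoxyphenyl member's, the gap reads +2.6 kcal/mol and then +2.2 kcal/mol: a move of 0.4 kcal/mol.

Over 562 counted pairs, made of 457 reactions of this class, barriers move by 3.0 kcal/mol in the median, gaps by 0.4 kcal/mol, each taken without its sign; in eight of ten pairs the gap moves by 1.0 kcal/mol at most; counted over the 276 pairs whose gap is called in the gas phase: the same order in the conductor-like model of acetonitrile in 221, the other order in 1, too close to call in 54; this pair is among those counted.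

If a further pair of this class is in question, what the gap is in the gas phase serves as the estimate in the conductor-like model of acetonitrile, and eight of ten stay within 1.0 kcal/mol of that; a barrier by itself moves by 3.0 kcal/mol in the median, at least twice as far as a gap (0.4 kcal/mol); these numbers are on the change of medium alone, not on how true the continuum model is.

For this pair the gap's move is 0.4 kcal/mol: within the 1.0 kcal/mol that covers eight cases of ten; the order of the two holds, with the 4-methoxyphenyl member the lower in the gas phase as in the conductor-like model of acetonitrile.

How often such an estimate holds was counted on some computed cases of the class; for further cases it may hold less often.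

Oxidised sulfur needs a larger basis than def2-SVP. With the geometries unchanged, a better level, ωB97M-V/def2-TZVP, gives gas-phase barriers of 18.5 kcal/mol for the 4-methoxyphenyl member and 21.9 kcal/mol for the tert-butyl member.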